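`O=c1o[cH:6][cH:8][cH:3][cH:1]1.FC(F)(F)[CH:4]=[CH2:2]>>O=C1O[C@@H:6]2[CH:8]=[CH:3][C@H:1]1[C@@H:4](C(F)(F)F)[CH2:2]2`

`O=c1o[cH:6][cH:8][cH:3][cH:1]1.C1CC1[CH:4]=[CH2:2]>>O=C1O[C@@H:6]2[CH:8]=[CH:3][C@H:1]1[C@@H:4](C1CC1)[CH2:2]2`

Read from left to right, both reactions drawn here are of one class: each is a Diels-Alder reaction of a 2-pyrone with an alkene.

Both the trifluoromethyl member and the cyclopropyl member use the same diene, `O=c1[cH:1][cH:3][cH:8][cH:6]o1`, a six-membered ring of five carbons and one oxygen with a carbonyl group on a carbon beside that oxygen. Its four diene carbons run C1, C3, C8, C6 in a row: C1 is bonded to the carbonyl carbon and C6 to the ring oxygen. The partner in each member is an alkene with the double bond C4-C2, where C2 is a methylene end and C4 bears one substituent. In both reactions two bonds form, C1-C4 and C6-C2, and no bond breaks. C4-C2, C1-C3 and C8-C6 each drop to a single bond, and C3-C8 rises to a double bond. The one group that is changed stands on C4: a trifluoromethyl group in `[CH2:2]=[CH:4]C(F)(F)F`, a cyclopropyl group in `[CH2:2]=[CH:4]C1CC1`. C4 is one end of the new bond C1-C4, so the group sits directly on a reacting atom. Each product, `O=C1O[C@@H:6]2[CH:8]=[CH:3][C@H:1]1[C@@H:4](C(F)(F)F)[CH2:2]2` for the trifluoromethyl member and `O=C1O[C@@H:6]2[CH:8]=[CH:3][C@H:1]1[C@@H:4](C1CC1)[CH2:2]2` for the cyclopropyl member, is a bicyclic lactone: C1 and C6 are the bridgeheads, linked by three two-atom bridges, namely the lactone unit, C3-C8 and C4-C2, and the group stays on C4, beside bridgehead C1.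

The energies in both media rest on the geometries optimised in the gas phase; a gap is called only where it is larger than 1.0 kcal/mol; for either member a barrier is the height above the separated molecules; the kind of energy and the level stay the same throughout: electronic energy, at B3LYP-D3(BJ)/def2-SVP. The trifluoromethyl member comes to a barrier of 14.4 kcal/mol in the gas phase, the cyclopropyl member to one of 16.4 kcal/mol; between the two lies a gap of 2.0 kcal/mol, the trifluoromethyl member being the lower. The trifluoromethyl member's barrier stands at 14.7 kcal/mol and the cyclopropyl member's at 16.5 kcal/mol in a conductor-like polarizable continuum model of toluene: the trifluoromethyl member has the lower barrier, by 1.8 kcal/mol. Going from the gas phase to the conductor-like model of toluene, the barrier of the trifluoromethyl member moves by +0.3 kcal/mol, that of the cyclopropyl member by +0.1 kcal/mol: the gap (the cyclopropyl member's barrier less the trifluoromethyl member's) goes from +2.0 kcal/mol to +1.8 kcal/mol and so moves by 0.2 kcal/mol. Across 183 counted pairs of 132 reactions in this class, a barrier's move has a median size of 0.3 kcal/mol, a gap's move one of 0.3 kcal/mol, and eight of ten gaps move by no more than 0.6 kcal/mol; the order that is called in the gas phase, in 132 pairs, stands in the conductor-like model of toluene in 124, is turned round in none and is too close to call in 8; this pair is among those counted. With a further pair of the class in view, the gap in the conductor-like model of toluene is estimated as the gap in the gas phase, plus or minus 0.6 kcal/mol in eight cases of ten; a barrier by itself moves by 0.3 kcal/mol in the median, no further than a gap (0.3 kcal/mol); how true the continuum model is lies outside these numbers. The gap of this pair moves by 0.2 kcal/mol, which lies within the 0.6 kcal/mol that covers eight cases of ten; the pair's order holds: the trifluoromethyl member has the lower barrier in the gas phase and in the conductor-like model of toluene.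

How often such an estimate holds was counted on some computed cases of the class; for further cases it may hold less often.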